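At the reactant end of the path all bonds are still those of the two starting molecules. The step as drawn is `C=C[C:8]#[N+:6][O-:7].CS[C:4]1=[CH:5]C(=O)C=CC1=O>>C=C[C:8]1=[N:6][O:7][C@:4]2(SC)C(=O)C=CC(=O)[C@H:5]12`. The step drawn here, read from left to right, is a 1,3-dipolar cycloaddition of a nitrile oxide to an alkene.

On the left, the nitrile oxide carries a vinyl group on C8. C8 is joined by a triple bond to N6, and N6 carries O7, with a positive formal charge on N6 and a negative one on O7. The alkene partner is a six-membered ring with two ketone groups and two double bonds between carbons. One of these double bonds joins C4 and C5; C4 bears the methylthio group and C5 bears one hydrogen.

On the right, two new bonds stand: C8-C5 forms and O7-C4 forms. They close a ring of five atoms, C8, N6, O7, C4 and C5, which shares C4 and C5 with the six-membered ring. C5-C4 drops to a single bond, and C8-N6 is drawn double on the right. In the product C4 carries O7 and the methylthio group, C5 carries C8 and its hydrogen, and C8 keeps the vinyl group.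

Now to the path itself. Unless something else is named, an energy here is an electronic energy at B3LYP-D3(BJ)/def2-SVP in the gas phase and a barrier is counted from the complex of the two partners. Bond orders are Wiberg bond orders in the IAO basis and charges are IAO charges. How far apart do C8 and C5, and O7 and C4, stand near the start of the stretch in which the bonds change? 3% into the stretch of the path in which the bonds change, the electronic energy at B3LYP-D3(BJ)/def2-SVP in the gas phase stands at 7.9 kcal/mol above the complex of the two partners; C8-C5 is 2.49 Å long (bond order 0.07), O7-C4 is 2.62 Å long (0.05).

Where does the transition state lie? The transition state lies at 29% of the stretch of the path in which the bonds change.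

How high does it stand? In the calculation the climb to it comes to a 13.4 kcal/mol barrier above the complex of the two partners, in electronic energy at B3LYP-D3(BJ)/def2-SVP in the gas phase. Beside that stands a 16.2 kcal/mol barrier above the complex of the two partners, in electronic energy at ωB97M-V/def2-TZVP//B3LYP-D3(BJ)/def2-SVP in the gas phase.

Is this transition state early or late? At the transition state the two forming bonds stand, on average, at 26% of their change in bond order; under 40% counts as early and over 60% as late, so it is early; the per cent of the stretch measures something else, the place on the way.

Which of the two new bonds, C8-C5 or O7-C4, has come further at the transition state? At the transition state, C8-C5 is further along than O7-C4.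

And do the two change together or one after the other? Along the path C8-C5 changes before O7-C4. C8-C5 reaches half of its change at 37% of the stretch of the path in which the bonds change, and O7-C4 reaches half of its change at 68% of that stretch. The path has a single stage.

What lengths and bond orders do C8-C5 and O7-C4 reach toward the close of the stretch? 98% into the stretch of the path in which the bonds change, the electronic energy at B3LYP-D3(BJ)/def2-SVP in the gas phase stands at 17.6 kcal/mol below the complex of the two partners; C8-C5 is 1.54 Å long (bond order 0.94), O7-C4 is 1.56 Å long (0.81). At 98% of that stretch the path is not yet at its end: the energy there lies 3.8 kcal/mol above the minimum at the product end of the path. The calculation gives a -21.4 kcal/mol reaction energy between the minima at the two ends of the path, in electronic energy at B3LYP-D3(BJ)/def2-SVP in the gas phase. For steps of this kind the more reliable ωB97M-V/def2-TZVP puts the reaction energy about 10 kcal/mol lower than B3LYP-D3(BJ)/def2-SVP does, which would make it about -31 kcal/mol for this step.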